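`CCC[C@H:4]([CH3:1])[O:8][CH:6]=[O:9]`

Notes on this formate ester. C4 carries four groups: the ester oxygen O8, a propyl chain, a hydrogen and the methyl carbon C1. O8 links C4 to the formyl carbon C6, and C6 bears the carbonyl oxygen O9 and its own hydrogen. The reaction as drawn: `CCC[C@H:4]([CH3:1])[O:8][CH:6]=[O:9]>>CCC[CH:4]=[CH2:1].[O:8]=[CH:6][OH:9]`. One neutral molecule goes in and two neutral molecules come out, the alkene `C=CCCC` and formic acid `O=CO`, with no formal charge anywhere in the drawing.

Start with the atoms that have to change partners. C4 has three neighbours in the alkene and O8 is gone from it, so C4-O8 breaks. The acid as drawn has a hydrogen on O9, so H1-O9 forms. Where does H1 come from? Two carbons next to C4 carry hydrogens: the methyl carbon C1 and the methylene of the propyl chain. The double bond in the drawn alkene lies between C4 and C1, at the chain end, so the hydrogen comes off C1 and H1-C1 breaks.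

Now the formate part. The two oxygens swap jobs: O8 starts as the ester oxygen with two single bonds and ends as the carbonyl oxygen of the acid, and O9 starts as the carbonyl oxygen and ends as the hydroxyl oxygen carrying the former H1. C6 keeps its hydrogen and both oxygens throughout. So O8-C6 rises to a double bond and C6-O9 drops to a single bond. On the alkene side, C1-C4 rises to a double bond. Counting along the chain in the reactant, H1 is five bonds from O9: H1 to C1, C1 to C4, C4 to O8, O8 to C6, C6 to O9. At the saddle point the reacting atoms C1, C4, O8, C6, O9 and H1 form a ring of six atoms.

Energies are electronic, at B3LYP-D3(BJ)/def2-SVP; the barrier is counted from the minimum at the reactant end of the path; each number in a solvent rests on single points at the gas-phase geometries and is set against the gas phase; 0.5 kcal/mol or less counts as about the same. In the calculation this step has a barrier of 44.0 kcal/mol in the gas phase. With the conductor-like model, acetonitrile lowers the barrier by 1.1 kcal/mol; toluene lowers it by 0.7 kcal/mol. With SMD, acetonitrile lowers the barrier by 0.8 kcal/mol; toluene lowers it by 0.5 kcal/mol: the second counts as about the same as in the gas phase. The conductor-like model and SMD lie within 0.5 kcal/mol of each other in the barrier, for each solvent. By charge is meant the IAO charge. As drawn, the named atoms are the methyl carbon C1, its hydrogen H1, the carbon C4, the ester oxygen O8, the formyl carbon C6 and the carbonyl oxygen O9, and at them H1-O9 forms, H1-C1 breaks, C4-O8 breaks, C1-C4 rises to a double bond, O8-C6 rises to a double bond and C6-O9 drops to a single bond. The named atoms bear 0.39 e more charge, whatever its sign, at the transition state than at the reactant end of the path. In every 100 steps computed alike whose named atoms bear over 0.10 e more charge, signs aside, at the transition state, acetonitrile in the conductor-like model lowers the barrier in 64, raises it in 16 and leaves it about the same in 20: this step belongs to the 64 with the lower barrier; in SMD acetonitrile lowers this step's barrier.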